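Five atoms make up the ring in which the bonds change in `COC(=O)[C:8](C)=[N+:2]=[N-:1].COC(=O)OC[C:7]#[CH:6]>>COC(=O)OC[C:7]1=[CH:6][C@@:8](C)(C(=O)OC)[N:2]=[N:1]1`: C8, N2 and N1 of the diazo compound, and C6 and C7 of the alkyne. As drawn, from left to right, this step is a 1,3-dipolar cycloaddition of a diazo compound to an alkyne. In the diazo compound `COC(=O)[C:8](C)=[N+:2]=[N-:1]`, C8 carries a methyl group and a methyl ester group and stands at one end of the chain C8, N2, N1, with a formal positive charge on N2 and a formal negative charge on N1. In the alkyne `COC(=O)OC[C:7]#[CH:6]`, C6 is the terminal carbon and bears a hydrogen, while C7 carries a methylene group whose oxygen belongs to a methyl carbonate. Two bonds form, C8-C6 and N1-C7, and these two bonds close the ring. The new ring runs C7, C6, C8, N2, N1 and back to C7. C8-N2 drops to a single bond. C6-C7, drawn triple in the alkyne, is drawn double in the ring of `COC(=O)OC[C:7]1=[CH:6][C@@:8](C)(C(=O)OC)[N:2]=[N:1]1`. There N2 and N1 are joined by a double bond, and the formal charges are gone. C8 now holds four different groups: the methyl group, the ester group, C6 and N2. The ester and the carbonate are drawn alike on both sides of the reaction.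

The path can now be followed. Here the level is B3LYP-D3(BJ)/def2-SVP in the gas phase, energies are told in electronic energy and a barrier is measured from the complex of the two partners, save where something else is named. Bond orders are Wiberg bond orders in the IAO basis and charges are IAO charges. The pairs to look at are C8 with C6 and N1 with C7. 4% into the stretch of the path in which the bonds change, the electronic energy at B3LYP-D3(BJ)/def2-SVP in the gas phase stands at 12.5 kcal/mol above the complex of the two partners; C8-C6 is 2.55 Å long (bond order 0.07), N1-C7 is 2.57 Å long (0.06). Where does the transition state lie? The transition state comes at 34% of the stretch of the path in which the bonds change. How high is the barrier? The transition state carries a barrier that comes to 20.2 kcal/mol in electronic energy above the complex of the two partners at B3LYP-D3(BJ)/def2-SVP in the gas phase, and right beside it stands a barrier that comes to 21.8 kcal/mol in electronic energy above the complex of the two partners at ωB97M-V/def2-TZVP//B3LYP-D3(BJ)/def2-SVP in the gas phase. How far has bond formation come at the transition state? At the transition state the two forming bonds stand, on average, at 28% of their change in bond order; under 40% counts as early and over 60% as late, so it is early; the per cent of the stretch measures something else, the place on the way. Along the path the bonds change in one stage. The transition state is s-trans: the oxygen of the non-reacting carbonyl group on C8 lies on the side of its bond to C8 away from the double bond C8-N2. Attention returns to C8-C6 and N1-C7. 99% into the stretch of the path in which the bonds change, the electronic energy at B3LYP-D3(BJ)/def2-SVP in the gas phase stands at 28.1 kcal/mol below the complex of the two partners; C8-C6 is 1.55 Å long (bond order 0.96), N1-C7 is 1.52 Å long (1.01). The point at 99% of that stretch is not the path's end: its energy stands 11.1 kcal/mol above the minimum at the product end of the path. The step as a whole has a reaction energy that comes to -39.2 kcal/mol in electronic energy between the minima at the two ends of the path at B3LYP-D3(BJ)/def2-SVP in the gas phase.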